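A: Read the open chain off the drawing, `C[C:2](C)=[CH:9]/[C:1](N)=[CH:4]/N`. C2 carries two methyl groups and is doubly bonded to C9. C9 bears a hydrogen and is joined to C1. C1 carries an amino group and is doubly bonded to C4, whose own substituents are a second amino group and a hydrogen.

B: And the product?

A: It is `C[C:2]1(C)[CH:9]=[C:1](N)[CH:4]1N`, a ring of four carbons. C2-C4 forms. C2-C9 drops to a single bond, C1-C4 drops to a single bond, and C1-C9 rises to a double bond. The reacting atoms at the transition state make a ring of four.

B: What would one anticipate from the drawings alone?

A: The forecaster reasoned that two double bonds are traded for one double bond and one single bond in a small ring, so that the product should lie above the reactant. It reasoned that the amino group on C4 would give up its conjugation with the chain once C4 becomes tetrahedral. The forecaster thought a methyl group on C2 would have to swing inward during the twist of the chain ends. The forecaster argued that the terminal amino group might ease the passage somewhat, and it expected a high barrier all the same.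

B: And the position of the saddle point?

A: The forecaster inferred that a transition state on such a climb should look like the product. The forecaster pictured the bond making, the shift of the double bonds and the twist as a single coupled motion, so that one saddle should be enough.

B: Fix the conventions, then walk the path.

A: For energies, unless something else is named, an energy here is an electronic energy at B3LYP-D3(BJ)/def2-SVP in the gas phase, and a barrier is counted from the minimum at the reactant end of the path. For the bonds, by bond order is meant the Wiberg bond order in the IAO basis, by charge the IAO charge.

B: Where does the transition state lie?

A: The calculation finds that the transition state comes at 48% of the stretch of the path in which the bonds change. The thing to look at there is the gap between the two chain ends: at 48% of the stretch of the path in which the bonds change the electronic energy at B3LYP-D3(BJ)/def2-SVP in the gas phase is 35.2 kcal/mol above the minimum at the reactant end of the path, with C2-C4 at 2.21 Å (bond order 0.46).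

B: On the position, then?

A: The blind forecast that the transition state would be late does not hold: judged by how far the bond changes have come, the transition state is central.

B: How high is the climb?

A: The calculation gives a 35.2 kcal/mol barrier in electronic energy above the minimum at the reactant end of the path at B3LYP-D3(BJ)/def2-SVP in the gas phase. On the same geometries it also gives a 36.8 kcal/mol barrier in electronic energy above the minimum at the reactant end of the path at ωB97M-V/def2-TZVP//B3LYP-D3(BJ)/def2-SVP in the gas phase.

B: And against the figure named beforehand?

A: On the height, the blind forecast of 38.0 kcal/mol for the barrier in electronic energy above the minimum at the reactant end of the path at B3LYP-D3(BJ)/def2-SVP in the gas phase came out 2.8 kcal/mol too high.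

B: Now the far side. What does the new ring bond look like at the end of the stretch?

A: The calculation shows that at 99% of the stretch of the path in which the bonds change the electronic energy at B3LYP-D3(BJ)/def2-SVP in the gas phase is 17.7 kcal/mol above the minimum at the reactant end of the path, with C2-C4 at 1.70 Å (bond order 0.86).

B: Does anything interrupt the path between the two ends?

A: On the shape of the path, the blind forecast that the path would run in one stage holds: the path runs in one stage.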